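`Clc1ccc([C:4]#[N+:8][S-:3])cc1.c1coc([C:9]#[CH:1])n1`

Two bonds have to be made and none has to be broken: C4-C1 forms between the carbon of a carbon-nitrogen-sulfur chain and the terminal carbon of a triple bond, and S3-C9 forms in the same step between the sulfur of that chain and the carbon of the triple bond that carries a ring. C4-N8 and C1-C9 are each drawn as triple bonds in the reactants and as ring bonds in the product. The molecule with the chain is `Clc1ccc([C:4]#[N+:8][S-:3])cc1`. Its atoms are joined in the sequence C4, N8, S3, with a formal positive charge on N8 and a formal negative charge on S3. C4 carries a para-chlorophenyl group, and S3 carries nothing beyond N8. The partner is `c1coc([C:9]#[CH:1])n1`, an ethynyloxazole. C9 is attached to the oxazole carbon that stands between the ring oxygen and the ring nitrogen, and C1 carries the one hydrogen of the ethynyl group. The product, `Clc1ccc(-[c:4]2[n:8][s:3][c:9](-c3ncco3)[cH:1]2)cc1`, is an isothiazole, a five-membered ring of three carbons, one nitrogen and one sulfur. Around that ring the sequence runs C4, N8, S3, C9, C1 and back to C4. The para-chlorophenyl group stays on C4, whose ring neighbours are N8 and C1. The oxazole ring stays on C9, whose ring neighbours are S3 and C1. C1 keeps its hydrogen and stands between the two substituted ring carbons, while N8 and S3 remain bonded to each other. The chlorine stays in its place on the benzene ring, and the oxazole ring is unchanged as drawn.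

This reaction's class has a card, which rests on 41 reactions of our own computing; each is, as drawn, a 1,3-dipolar cycloaddition of a nitrile sulfide to an alkyne, and has a path that joins its two ends; all of them are computed here along the path that bonds the substituted carbon of the alkyne to the sulfur end of the dipole, and pair a nitrile sulfide with a terminal alkyne. The level is ωB97M-V/def2-TZVP//B3LYP-D3(BJ)/def2-SVP in the gas phase, the energies are electronic, and a barrier counts from the separated molecules. On the card the middle eight tenths of the barriers run from 5.6 kcal/mol to 11.5 kcal/mol, around a median of 8.4 kcal/mol. The card's test on itself: each member is left out in turn and given the median of the others; the mean absolute error is 1.9 kcal/mol, and 44% of the estimates lie within two kcal/mol. For this reaction the estimate, the median of the other members, is 8.4 kcal/mol. Its calculated barrier is 8.8 kcal/mol. That lies inside the span of the card's middle eight tenths. At 0.4 kcal/mol too low, the estimate's miss is smaller than the card's mean error of 1.9 kcal/mol. At the saddle point, for C4-C1 eight of ten of the card's reactions have 2.16 Å to 2.36 Å, the card estimates 2.24 Å, and the calculation gives 2.40 Å; for S3-C9 eight of ten of the card's reactions have 2.71 Å to 3.32 Å, the card estimates 2.85 Å, and the calculation gives 2.68 Å. The saddle point is early, judged by how far the bond changes have come.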